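`[H]/N=[CH:7]\C.[H]/N=[C:5](/C)[NH2:9]`

The bonds to be made and broken carry the atom labels C5, C7 and N9 in the reaction as drawn, `[H]/N=[CH:7]\C.[H]/N=[C:5](/C)[NH2:9]>>[H]/N=[C:5](C)\[C:7](C)=N\[H].[NH3:9]`; H7 is the hydrogen that starts on C7. The steps of one class all share one pattern of changing bonds between the same elements; in this step a carbon-carbon bond forms, a hydrogen-nitrogen bond forms, a carbon-hydrogen bond breaks and a carbon-nitrogen bond breaks; the members are steps that start from two molecules, taken from a public data set and computed anew. Of a structure only the changing bonds, and which of them have an atom in common, decide on membership; 10 non-hydrogen atoms is the largest member's size. One of the two molecules is ethanimine, an imine in which C7 carries a methyl group and the hydrogen H7 and stands in a double bond to a nitrogen bearing one hydrogen of its own. The other is acetamidine, in which C5 carries a methyl group, a double bond to a nitrogen bearing one hydrogen, and an amino group whose nitrogen is N9. C7-H7 breaks at the imine carbon, and C5-N9 breaks at the amidine carbon. C5-C7 forms between these two carbons, and N9-H7 forms at the amino nitrogen. At the saddle point the reacting atoms C5, C7, H7 and N9 form a ring of four atoms. New in the diimine product is the carbon-carbon bond C5-C7, and each of its two carbons now bears a methyl group and an imine nitrogen. The second product is ammonia, in which N9 now bears the former H7 beside its two amino hydrogens. On geometries from B3LYP-D3(BJ)/def2-SVP throughout: electronic energies in the gas phase, with barriers from the separated molecules. This step's barrier is 78.5 kcal/mol at M06-2X/def2-TZVP and 78.3 kcal/mol at ωB97M-V/def2-TZVP: it moves by -0.2 kcal/mol. That move has a median of 0.0 kcal/mol in its class (130 steps computed alike) and runs from -0.9 kcal/mol to +0.5 kcal/mol in eight of ten: this step lies inside that span. In the median the class hardly moves, by 0.0 kcal/mol: what matters is the allowance; take the barrier at M06-2X/def2-TZVP of a next step computed alike and add the median of its class; the barrier at ωB97M-V/def2-TZVP should lie within 0.9 kcal/mol of that: the sum lay that near in eight of ten or more of the steps counted. Taken as it is, this step's barrier at M06-2X/def2-TZVP misses the one at ωB97M-V/def2-TZVP by 0.2 kcal/mol; the sum with the median, 78.5 kcal/mol, is 0.2 kcal/mol off, within the allowance. The 130 steps counted include this step.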